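`[CH2:4]=[S+:3][O-:2].C/[CH:5]=[CH:9]\CO>>C[C@H:5]1[CH2:4][S:3][O:2][C@H:9]1CO`

`[CH2:4]=[S+:3][O-:2].C/[CH:5]=[CH:9]\c1cccnc1>>C[C@H:5]1[CH2:4][S:3][O:2][C@H:9]1c1cccnc1`

As drawn, from left to right, either reaction is a 1,3-dipolar cycloaddition of a sulfine (a thiocarbonyl oxide) to an alkene.

Both the hydroxymethyl member and the 3-pyridyl member start from the same dipole, the sulfine, in which the methylene carbon C4 is double-bonded to the positively charged sulfur S3, and S3 carries the negatively charged oxygen O2. The partner in each reaction is an alkene with the double bond C5-C9, a methyl group on C5 and the varied group on C9, the two substituents drawn cis. Two bonds form: C4-C5 joins the methylene end of the dipole to the methyl-bearing alkene carbon, and O2-C9 joins the oxygen end to the other alkene carbon. C4-S3 drops to a single bond, and C5-C9 drops to a single bond. The one group that differs stands directly on C9, an atom of the new bond O2-C9. In the hydroxymethyl member it is a methylene carbon bearing a hydroxyl group; in the 3-pyridyl member it is a pyridine ring, with one ring carbon between the point of attachment and the ring nitrogen. Each product is a neutral saturated ring of five atoms, running C4, S3, O2, C9, C5, with the methyl group on C5 and the varied group on C9.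

Which barrier is the lower is said only for gaps over 1.0 kcal/mol; electronic energy and the gas phase apply to every barrier here; a barrier means, for both members, the height above the separated molecules; both levels use one set of geometries, optimised at B3LYP-D3(BJ)/def2-SVP. The members are compared by their exo transition states, and the endo ones are left out. At B3LYP-D3(BJ)/def2-SVP one finds a barrier of 4.0 kcal/mol for the hydroxymethyl member and of 10.0 kcal/mol for the 3-pyridyl member, a gap of 6.0 kcal/mol with the hydroxymethyl member as the lower. The hydroxymethyl member comes to a barrier of 15.2 kcal/mol at ωB97M-V/def2-TZVP, the 3-pyridyl member to one of 21.6 kcal/mol; the hydroxymethyl member's is the lower by 6.4 kcal/mol. The change from B3LYP-D3(BJ)/def2-SVP to ωB97M-V/def2-TZVP moves the hydroxymethyl member's barrier by +11.2 kcal/mol and the 3-pyridyl member's by +11.6 kcal/mol; with its sign, as the 3-pyridyl member's barrier less the hydroxymethyl member's, the gap reads +6.0 kcal/mol and then +6.4 kcal/mol: a move of 0.4 kcal/mol. Over 457 counted pairs, made of 357 reactions of this class, barriers move by 11.6 kcal/mol in the median, gaps by 0.7 kcal/mol, each taken without its sign; in eight of ten pairs the gap moves by 1.2 kcal/mol at most; of the 309 pairs whose gap is called at B3LYP-D3(BJ)/def2-SVP, the order at ωB97M-V/def2-TZVP is the same in 261, the reverse in none and too close to call in 48; this pair is among those counted. Where a further pair of the class comes in, the gap at B3LYP-D3(BJ)/def2-SVP carries over to ωB97M-V/def2-TZVP as it is, within 1.2 kcal/mol in eight cases of ten; a barrier by itself moves by 11.6 kcal/mol in the median, at least twice as far as a gap (0.7 kcal/mol); how true either level is lies outside these numbers. This pair's own move of the gap, 0.4 kcal/mol, lies within the 1.2 kcal/mol that covers eight cases of ten; the order of the two holds, with the hydroxymethyl member the lower at B3LYP-D3(BJ)/def2-SVP as at ωB97M-V/def2-TZVP.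

How often such an estimate holds was counted on some computed cases of the class; for further cases it may hold less often.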